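`N#C[C:8]#[N+:3][O-:9].CO/[CH:2]=[CH:6]/C#N`

Two bonds have to be made and none has to be broken outright: C8-C6 forms, joining a carbon of one molecule to a carbon of the other, and O9-C2 forms, joining the oxygen of the first molecule to the remaining carbon of the second. The whole change is written `N#C[C:8]#[N+:3][O-:9].CO/[CH:2]=[CH:6]/C#N>>CO[C@H:2]1[O:9][N:3]=[C:8](C#N)[C@@H:6]1C#N`. The molecule that supplies C8 and O9 is `N#C[C:8]#[N+:3][O-:9]`, an unbranched chain in which C8 is triply bonded to N3 and N3 is singly bonded to O9. N3 carries a formal positive charge, O9 carries a formal negative charge, and the molecule as a whole is neutral. C8 also bears a cyano group. The other molecule is `CO/[CH:2]=[CH:6]/C#N`, in which C2 and C6 are joined by a double bond. C2 bears a methoxy group and one hydrogen, while C6 bears a cyano group and one hydrogen. As drawn, the methoxy and cyano groups stand trans across the double bond. In the same step, C8-N3 drops to a double bond and C6-C2 drops to a single bond. The product is `CO[C@H:2]1[O:9][N:3]=[C:8](C#N)[C@@H:6]1C#N`, a five-membered ring that runs from C2 through O9, N3, C8 and C6 and back to C2. Its one ring double bond lies between N3 and C8, and O9 and N3 remain neighbours. The methoxy group stays on C2, which is now bonded to the ring oxygen. One cyano group stays on C8 and the other on C6, so the two cyano groups sit on adjacent ring atoms. C2 and C6 are drawn as stereocentres, and each keeps its hydrogen. 33 reactions that we have computed ourselves make up a card of this reaction's class: each, as drawn, a 1,3-dipolar cycloaddition of a nitrile oxide to an alkene, each with a path that joins its two ends; all of them pair a nitrile oxide with an (E)-1,2-disubstituted alkene, and vary in the group on the nitrile oxide's carbon and in the (E) group on the beta carbon of the unsaturated nitrile. Energies are electronic energies at ωB97M-V/def2-TZVP//B3LYP-D3(BJ)/def2-SVP in the gas phase; a barrier counts from the separated molecules. From 10.8 kcal/mol to 21.3 kcal/mol run the middle eight tenths of the card's barriers; the median of all is 14.0 kcal/mol. The card's test on itself: each member is left out in turn and given the median of the others; the mean absolute error is 4.5 kcal/mol, and 9% of the estimates lie within two kcal/mol. For this reaction the estimate, the median of the other members, is 15.1 kcal/mol. Computed for this reaction itself, the barrier is 14.0 kcal/mol. Against the card's middle eight tenths this barrier lies inside the span. At 1.1 kcal/mol too high, the estimate's miss is smaller than the card's mean error of 4.5 kcal/mol. At the saddle point, C8-C6: between 2.04 Å and 2.20 Å in eight of ten of the card's reactions, 2.13 Å by the card's estimate, 2.21 Å in the calculation; O9-C2: between 2.25 Å and 2.45 Å in eight of ten of the card's reactions, 2.31 Å by the card's estimate, 2.39 Å in the calculation. Judged by how far the bond changes have come, the transition state is early.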